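In `C=[C:3](C)[CH:6]=O.N/[CH:4]=[CH:9]\O>>C=[C:3](C)[C@@H:4](N)[C@@H:9](O)[CH:6]=O` the bonds to be made are C3-C4 and C6-C9, the bond to be broken is C3-C6, and C4-C9 drops to a single bond. Sorted by what happens to the bonds, this step stands with steps that start from two molecules, from a public data set, recomputed at one level, in which likewise two carbon-carbon bonds form, a carbon-carbon bond breaks and a carbon-carbon double bond becomes a single bond. The class takes in which changing bonds share an atom and leaves out all else in a structure; in size the members go up to 10 non-hydrogen atoms.

What is the molecule that loses a bond? It is the unsaturated aldehyde `C=[C:3](C)[CH:6]=O`. Its C3 carries a methyl group, a methylene end joined by a carbon-carbon double bond, and the formyl carbon C6, which bears one hydrogen and a doubly bonded oxygen.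

What is its partner? It is `N/[CH:4]=[CH:9]\O`, an alkene of two carbons, C4 and C9, each with one hydrogen. C4 bears an amino group and C9 a hydroxyl group, and these two groups stand cis across the C4-C9 double bond as drawn.

What do the reacting atoms make at the saddle point? C3, C4, C9 and C6 form a ring of four atoms there.

What is new in the product `C=[C:3](C)[C@@H:4](N)[C@@H:9](O)[CH:6]=O`? It is an open chain in which C4 and C9 stand between C3 and the formyl carbon C6. C3 now bears C4 in place of C6, and C9 now bears C6. C4, with its amino group and one hydrogen, and C9, with its hydroxyl group and one hydrogen, are stereocentres as drawn.

One level throughout, B3LYP-D3(BJ)/def2-SVP, geometries and harmonic frequencies included; 298.15 K, ideal gases at 1 atm each; in this class two molecules meet at the saddle point; each barrier is taken from the separated molecules. From electronic to Gibbs free energy a barrier adds three changes: zero-point energy, thermal enthalpy, and entropy times minus the temperature. +13.4 kcal/mol: that is the correction of this step, whose barrier is 47.6 kcal/mol in electronic energy and 61.0 kcal/mol in free energy. At the saddle point the two partners travel and tumble as one body; the free motion that is lost shows in the entropy term, +13.7 kcal/mol by itself. Among 186 steps of this class the correction runs from +12.2 kcal/mol to +15.2 kcal/mol in four cases of five, with +13.8 kcal/mol as its median; the step told here lies inside that range. On a further step of the class add 13.8 kcal/mol to the electronic barrier and keep a margin of 1.6 kcal/mol: that held in at least four of five counted steps. Here: 61.4 kcal/mol by the sum, 61.0 kcal/mol by the calculation: 0.4 kcal/mol apart, inside the margin.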